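The step drawn as `C/[N:6]=[C:7](\C)N[NH:9][C:8]#N>>C[N:6]([C:8]#N)[C:7]1(C)N[NH:9]1` carries a methyl group on N6 and a second methyl group on C7, the two atoms of the imine double bond, and a cyano group, with C8 as its carbon, on N9. Steps of two public data sets, computed anew, with the same pattern of forming, breaking and order-changing bonds between the same elements make up its class.

The reactant is an open chain with no ring. N6 is doubly bonded to C7 and bears no hydrogen. Besides N6 and its methyl group, C7 carries an unlabelled nitrogen with one hydrogen. That nitrogen is singly bonded to N9, so C7 and N9 stand one atom apart along the chain. N9 bears one hydrogen and the cyano group. Along the same chain, N6 and C8 stand four bonds apart.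

Two bonds form and one breaks. N9-C7 forms, joining N9 to C7 across the unlabelled nitrogen. N6-C8 forms and N9-C8 breaks, so the cyano group passes from N9 to N6 in the same step. C7-N6 drops to a single bond. At the saddle point the reacting atoms N6, C7, N9 and C8 form a ring of four atoms. The triple bond of the cyano group and the bond between the two nitrogens of the chain stand unchanged in the drawn product.

New in the product is a three-membered ring of C7, N9 and the unlabelled nitrogen, a diaziridine. C7 now has four single bonds, to the two ring nitrogens, to N6 and to its methyl group. N6 now bears the cyano group beside its methyl group, and N9 keeps its hydrogen as a ring atom.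

On geometries from B3LYP-D3(BJ)/def2-SVP throughout: electronic energies in the gas phase, with barriers from the minimum at the reactant end of the path. At M06-2X/def2-TZVP this step's barrier is 69.7 kcal/mol, at ωB97M-V/def2-TZVP 68.4 kcal/mol: a move by -1.3 kcal/mol. The class's own record, 101 steps computed alike: a median move of -0.8 kcal/mol, eight of ten from -1.9 kcal/mol to +0.4 kcal/mol: this step lies inside that span. The barrier at M06-2X/def2-TZVP with the class's median added came within 1.2 kcal/mol of the barrier at ωB97M-V/def2-TZVP in eight of ten or more of these steps: allow for as much on a next step of the class. This step's own sum, 68.9 kcal/mol, misses its barrier at ωB97M-V/def2-TZVP by 0.5 kcal/mol: within the allowance; without the median added the miss is 1.3 kcal/mol; this step is itself among the 101 steps counted.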